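`COC(OC)[C@@H:4]1[CH2:2][CH:6]=[N:1]1`

The bonds to be made and broken, C2-C4, C2-C6, N1-C4 and C6-N1, are read from the labelled reaction `COC(OC)[C@@H:4]1[CH2:2][CH:6]=[N:1]1>>COC(OC)/[CH:4]=[N:1]/[CH:6]=[CH2:2]`. As drawn, from left to right, this step is a four-electron ring opening of a 1-azetine.

The reactant `COC(OC)[C@@H:4]1[CH2:2][CH:6]=[N:1]1` holds a four-membered ring of three carbon atoms and one nitrogen atom, and those four bonds are the four sides of that ring. C6-N1 is the one double bond of the ring; C2-C4, C2-C6 and N1-C4 are single bonds. N1 carries no hydrogen and no substituent, so C4 and C6 are its only partners. C6 bears one hydrogen. C2 is a methylene carbon with two hydrogens, bonded to C4 and C6. C4 is the stereocentre of the molecule: it bears one hydrogen and a dimethoxymethyl group, the only substituent on the ring. The central carbon of that group holds two methoxy groups and one hydrogen, and none of its bonds stands among those that change. Every hydrogen stays on its atom as drawn.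

C2-C4 breaks, and it is the one bond that is lost. No new connection between atoms forms, so the four former ring atoms remain linked as a chain that runs C4, N1, C6, C2. C2-C6 rises to a double bond. N1-C4 rises to a double bond. C6-N1 drops to a single bond.

The product `[CH2:2]=[CH:6]/[N:1]=[CH:4]/C(OC)OC` is open-chain, with two double bonds joined through N1. C2 is now a methylene end, C6 carries that end and N1, and C4 is a trigonal carbon with its hydrogen and the dimethoxymethyl group. The drawing places the dimethoxymethyl group and C6 trans across the N1-C4 double bond.

B3LYP-D3(BJ)/def2-SVP for energies, geometries and harmonic frequencies alike, an ideal gas at 298.15 K and 1 atm; in this class one molecule passes through the saddle point, and barriers count from the reactant at its lowest located minimum. A Gibbs free energy of activation adds to the electronic barrier the changes in zero-point energy, thermal enthalpy and, times minus the temperature, entropy. A correction of -2.4 kcal/mol leads from 33.8 kcal/mol in electronic energy to 31.4 kcal/mol in free energy. One molecule keeps its translation and nearly all its rotation: the entropy term alone comes to -0.6 kcal/mol. Over 329 counted reactions of the class: a median of -1.6 kcal/mol, -2.4 kcal/mol to -1.1 kcal/mol for four in five; here it lies at the lower end of that range. A margin of 0.8 kcal/mol around the electronic barrier less 1.6 kcal/mol took in at least four in five of these reactions: keep it for a further reaction. For this reaction the median correction gives 32.2 kcal/mol, the computed barrier 31.4 kcal/mol: a gap of 0.8 kcal/mol, inside the margin.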